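Which bonds change in `C[C:8]#[N+:6][C-:1](c1ccncc1)[CH:4]=[CH2:5]>>C[C:8]1=[N:6][C:1](c2ccncc2)=[CH:4][CH2:5]1`, and where does the barrier of this step stand among the steps of its class?

C1 has three neighbours: a pyridine ring, joined through the ring carbon opposite the ring nitrogen; the vinyl carbon C4; and N6. N6 is triply bonded to C8, and C8 carries a methyl group. C4 bears one hydrogen, and C5, the end of the vinyl group, bears two. As drawn, from left to right, this step is a 1,5-electrocyclisation of a C-vinyl nitrile ylide.

The reactant has two formal charges, positive on N6 and negative on C1, and is neutral overall. Its reacting atoms form an open chain that runs C5, C4, C1, N6, C8, with a double bond at one end and a triple bond at the other. The two ends of that chain, C5 and C8, are the atoms that join. C8-C5 forms, and it is the one new bond between atoms that were apart in the reactant. As drawn, no bond breaks. C8-N6, the triple bond of the reactant, drops to a double bond. C4-C5, the double bond of the vinyl group, drops to a single bond. C1-C4, a single bond in the reactant, rises to a double bond. No hydrogen changes its place between the two structures, and the pyridine ring and the methyl group stay as drawn. What is new in the product `C[C:8]1=[N:6][C:1](c2ccncc2)=[CH:4][CH2:5]1` is a five-membered ring free of formal charges, with C5 now a ring methylene group.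

Both barriers are electronic energies in the gas phase, counted from the reactant at its lowest located minimum, on geometries from B3LYP-D3(BJ)/def2-SVP. At B3LYP/def2-SVP this step's barrier is 12.6 kcal/mol, at B3LYP-D3(BJ)/def2-SVP 11.8 kcal/mol: a move by -0.8 kcal/mol. Over 39 steps of the class, computed alike, that change has a median of -0.8 kcal/mol; its middle eight tenths run from -1.5 kcal/mol to -0.2 kcal/mol: this step lies inside that span. In eight of ten or more of these steps the class's median, added to the barrier at B3LYP/def2-SVP, gave the barrier at B3LYP-D3(BJ)/def2-SVP to within 0.7 kcal/mol: on a next step of the class computed alike allow for that much. For this step too the sum came within the allowance: 11.8 kcal/mol, 0.0 kcal/mol from its barrier at B3LYP-D3(BJ)/def2-SVP; without the median added the miss is 0.8 kcal/mol; this step is one of the 39 steps counted.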